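Question: what does "the barrier" mean for the addition of `[O-:3][N+:2]#[C:5]Br` to `O=C1C=CC(=O)[C:7](Br)=[CH:4]1`, and how high is it in each way of counting?

Read the structures as drawn. In the nitrile oxide, C5 carries a bromine and is joined to N2, which bears the formal positive charge; O3 bears the negative one. In the quinone, C4 carries a hydrogen, C7 a bromine, and each of the two sits next to a carbonyl group. C5-C4 forms and O3-C7 forms, and the reacting atoms make a ring of five at the saddle point, giving `O=C1C=CC(=O)[C@]2(Br)ON=C(Br)[C@H]12`.

The forecaster judged the quinone double bond to be electron-poor. It reasoned that the bromine on C5 makes the dipole a weak donor, so it expected a barrier of middle height for a cycloaddition of this type. For the reaction energy the forecaster reasoned that trading two pi bonds for two sigma bonds should pay well. It thought that lost conjugation with the carbonyl groups and a quaternary carbon at the ring fusion would take back a part of that gain.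

One convention comes before any energy: what follows is electronic energy at ωB97M-V/def2-TZVP on geometries from B3LYP-D3(BJ)/def2-SVP in the gas phase wherever nothing else is named, with each barrier counted from the separated molecules. The calculation finds a 7.9 kcal/mol barrier in electronic energy above the separated molecules at ωB97M-V/def2-TZVP//B3LYP-D3(BJ)/def2-SVP in the gas phase. The blind forecast of 13.0 kcal/mol for the barrier in electronic energy above the separated molecules at ωB97M-V/def2-TZVP//B3LYP-D3(BJ)/def2-SVP in the gas phase came out 5.1 kcal/mol too high. The product side lies at a reaction energy of -48.4 kcal/mol in electronic energy between the separate, relaxed molecules of the two sides at ωB97M-V/def2-TZVP//B3LYP-D3(BJ)/def2-SVP in the gas phase. On that quantity, the blind forecast of -32.0 kcal/mol for the reaction energy in electronic energy between the separate, relaxed molecules of the two sides at ωB97M-V/def2-TZVP//B3LYP-D3(BJ)/def2-SVP in the gas phase came out 16.4 kcal/mol too high.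

Now the kind of energy. With vibrations at their zero point included, the same saddle point has an 8.3 kcal/mol barrier in electronic energy with zero-point energy above the separated molecules at ωB97M-V/def2-TZVP//B3LYP-D3(BJ)/def2-SVP in the gas phase. The thermal terms then lead to a 7.6 kcal/mol barrier in enthalpy above the separated molecules at ωB97M-V/def2-TZVP//B3LYP-D3(BJ)/def2-SVP in the gas phase. The free energy of activation is the difference in free energy between the saddle point and the starting molecules, and it is the quantity that enters the rate constant. Here it comes out as a 21.0 kcal/mol barrier in free energy (harmonic, 1 atm) above the separated molecules at ωB97M-V/def2-TZVP//B3LYP-D3(BJ)/def2-SVP in the gas phase. Treating the low modes differently leaves a 21.0 kcal/mol barrier in free energy (low modes after Grimme, 1 atm) above the separated molecules at ωB97M-V/def2-TZVP//B3LYP-D3(BJ)/def2-SVP in the gas phase. With the other standard state one has a 19.1 kcal/mol barrier in free energy (harmonic, 1 M) above the separated molecules at ωB97M-V/def2-TZVP//B3LYP-D3(BJ)/def2-SVP in the gas phase.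

Next the level of theory: keeping the structures of the saddle point and of the minima on both sides as B3LYP-D3(BJ)/def2-SVP gave them, the barrier in electronic energy above the separated molecules in the gas phase is 2.8 kcal/mol at B3LYP-D3(BJ)/def2-SVP, 7.0 kcal/mol at M06-2X/6-31G(d), 8.0 kcal/mol at ωB97X-D/def2-SVP and 7.9 kcal/mol at ωB97M-V/def2-TZVP. Against the geometry's own level, in electronic energy in the gas phase, the change from B3LYP-D3(BJ)/def2-SVP to M06-2X/6-31G(d)//B3LYP-D3(BJ)/def2-SVP raises the barrier, counted from the separated molecules, by 4.3 kcal/mol. Likewise, in electronic energy in the gas phase, the change from B3LYP-D3(BJ)/def2-SVP to ωB97X-D/def2-SVP//B3LYP-D3(BJ)/def2-SVP raises the barrier, counted from the separated molecules, by 5.2 kcal/mol.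

The medium remains. For acetonitrile, going from the gas phase to the SMD (solvation model based on density) continuum model of acetonitrile at B3LYP-D3(BJ)/def2-SVP, in electronic energy, moves the barrier, counted from the separated molecules, by 0.9 kcal/mol, which counts as about the same. For toluene, going from the gas phase to the SMD (solvation model based on density) continuum model of toluene at B3LYP-D3(BJ)/def2-SVP, in electronic energy, raises the barrier, counted from the separated molecules, by 1.3 kcal/mol.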